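Let us start from what is drawn: `CO[c:1]1o[cH:7][cH:4][cH:5]1.C[C:8](C(=O)C(F)(F)F)=[CH2:2]>>CO[C@@:1]12O[C@@H:7]([CH:4]=[CH:5]1)[C@:8](C)(C(=O)C(F)(F)F)[CH2:2]2`. In the five-membered ring, C1 carries the methoxy group and stands next to the ring oxygen, and C7 carries a hydrogen and stands on the other side of that oxygen. In the other molecule, C8 carries a methyl group and the trifluoroacetyl group, while C2 is a methylene end. Two bonds form, C1-C2 and C7-C8. C1-C5, C4-C7 and C2-C8 each drop to a single bond, and C5-C4 rises to a double bond. The product has an oxygen bridge across a new six-membered carbon ring.

The step drawn here, read from left to right, is a Diels-Alder reaction.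

The saddle point on our board is exo, with the trifluoroacetyl group as the reference group. How high is the barrier at this one saddle point? And which number stands beside it each time we change the kind of energy?

What follows is electronic energy at ωB97M-V/def2-TZVP on geometries from B3LYP-D3(BJ)/def2-SVP in the gas phase, with each barrier counted from the separated molecules, wherever nothing else is named. We begin with a barrier of 16.3 kcal/mol at ωB97M-V/def2-TZVP//B3LYP-D3(BJ)/def2-SVP in the gas phase, in electronic energy, above the separated molecules. Zero-point energy comes next, and there we write a barrier of 17.5 kcal/mol at ωB97M-V/def2-TZVP//B3LYP-D3(BJ)/def2-SVP in the gas phase, in electronic energy with zero-point energy, above the separated molecules. For enthalpy the calculation gives a barrier of 16.8 kcal/mol at ωB97M-V/def2-TZVP//B3LYP-D3(BJ)/def2-SVP in the gas phase, in enthalpy, above the separated molecules. Free energy then brings a barrier of 31.8 kcal/mol at ωB97M-V/def2-TZVP//B3LYP-D3(BJ)/def2-SVP in the gas phase, in free energy (harmonic, 1 atm), above the separated molecules.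

The treatment of low modes after Grimme gives each vibration an entropy between that of a harmonic oscillator and that of a free rotor, the softer the vibration, the closer to the rotor, and it leaves zero-point energy and enthalpy harmonic. With that treatment we write a barrier of 32.1 kcal/mol at ωB97M-V/def2-TZVP//B3LYP-D3(BJ)/def2-SVP in the gas phase, in free energy (low modes after Grimme, 1 atm), above the separated molecules.

The standard state is the remaining choice. Changing it in the harmonic free energy brings us to a barrier of 29.9 kcal/mol at ωB97M-V/def2-TZVP//B3LYP-D3(BJ)/def2-SVP in the gas phase, in free energy (harmonic, 1 M), above the separated molecules. With the low modes after Grimme, the same change gives a barrier of 30.2 kcal/mol at ωB97M-V/def2-TZVP//B3LYP-D3(BJ)/def2-SVP in the gas phase, in free energy (low modes after Grimme, 1 M), above the separated molecules.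

Where does the step lead? The path ends at a -9.6 kcal/mol reaction energy at ωB97M-V/def2-TZVP//B3LYP-D3(BJ)/def2-SVP in the gas phase, in electronic energy, between the minima at the two ends of the path. The same two minima also give a -0.7 kcal/mol reaction energy at B3LYP-D3(BJ)/def2-SVP in the gas phase, in electronic energy, between the minima at the two ends of the path.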